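Student: Looking only at `[H]/[N:3]=[C:5](\N)ON` and `[NH2:6][NH2:2]`, what would you say about the saddle point of the double hydrogen transfer between them, and how does that compare with the calculation?

The forecaster reasoned that the product side would be costly. To the forecaster, the diazene product was a species of high energy. It reasoned further that the carbon-nitrogen double bond of the reactant should be stabilised by its amino and aminooxy neighbours, and that this stabilisation would be lost in the product. From a step that should cost energy, the forecaster concluded that the transition state would look like the products, and it called it late.

For the barrier, the forecaster argued that the climb should exceed the energy cost of the step. It assumed that the reverse reaction would add a further amount on top. The forecaster thought the compact transition state would gain something back against the separate reactants, and it arrived at its barrier guess from these three considerations.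

On the two hydrogens, the forecaster thought N3 was basic, so that H6 should leave N6 readily. It therefore expected the N6-H6 distance to be stretched well beyond a normal bond at the transition state. The forecaster judged the delivery of H2 to C5 to be the difficult part, since the neighbouring groups should make C5 a poor acceptor. In a late transition state it expected C5-H2 to be fairly well formed, though it would be longer than an ordinary bond of carbon to hydrogen.

Before the numbers, let me set out what the drawings alone say. The labelled reaction is `[H]/[N:3]=[C:5](\N)ON.[NH2:6][NH2:2]>>NO[CH:5](N)[NH2:3].[H]/[N:6]=[N:2]\[H]`. In the reactants H6 sits on N6 and H2 sits on N2, the two nitrogens of `[NH2:6][NH2:2]`. In the products the former H6 is bonded to N3 and the former H2 to C5, giving `NO[CH:5](N)[NH2:3]` and `[H]/[N:6]=[N:2]\[H]`. So C5-H2 forms and N3-H6 forms, while N2-H2 breaks and N6-H6 breaks. As drawn, N2-N6 rises to a double bond and C5-N3 drops to a single bond. At the transition state the reacting atoms form a ring of six atoms.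

The saddle point and the energies are the RGD1 data set's: electronic energies at B3LYP-D3/TZVP in the gas phase, each side as the set optimised it, each molecule on its own. The set assigned the saddle point to this reaction with a trained classifier and reports no path followed from it at a DFT level. Bond orders (Wiberg, IAO basis) and IAO charges are ours, at B3LYP-D3(BJ)/def2-SVP on the set's geometries.

Take the geometry of the ring, beginning with the carbon side. The optimised saddle point has C5-H2 measuring 1.46 Å at the transition state. For that distance, the forecast of 1.30 Å for C5-H2 is 0.16 Å shorter than the calculated value. The partner bond that gives up H2 appears as N2-H2 measuring 1.20 Å.

Now the hydrogen between the two nitrogens. The computed structure shows N6-H6 measuring 1.48 Å. Here the forecast of 1.55 Å for N6-H6 is 0.07 Å longer than the calculated value and counts as a hit. On the receiving side we find N3-H6 measuring 1.14 Å.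

The bond orders tell how much of each change is present in this one picture. For H2: C5-H2 has made 36% of its change in bond order, and N2-H2 has made 37% of its change in bond order. For H6: N3-H6 has made 67% of its change in bond order, and N6-H6 has made 68% of its change in bond order. Comparing across the ring, N3-H6 is further along than C5-H2 at the transition state, and at the transition state, N6-H6 is further along than N2-H2. The two bonds of the skeleton are N2-N6 with a bond order of 1.33 at the transition state and C5-N3 with a bond order of 1.26.

Averaging gives the overall position: the four forming and breaking bonds have made 52% of their change in bond order on average. On the look of the saddle point, the blind forecast that the transition state would be late does not hold: the transition state is central.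

Last come the energies. Between the two sides the calculation finds a 14.7 kcal/mol reaction energy. Seen from the other direction there is a reverse barrier above the separate products that comes to 29.8 kcal/mol. In the forward direction the result is a 44.5 kcal/mol barrier above the separate reactants. The blind forecast of 45.0 kcal/mol for the barrier lies 0.5 kcal/mol over the calculated value and counts as a hit.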